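How high is the barrier for this step? I start with the drawing.

`CCC[C@H]1Cc2nc(Nc3ccc(Cl)cc3)ncc2[C:7](=[O:1])C1.[MnH:8]<-1<-2(<-[P:3](CC[NH:4]2CC[P:6]1(C(C)C)C(C)C)(C(C)C)C(C)C)(<-[C-]#[O+])<-[C-]#[O+]>>CCC[C@H]1Cc2nc(Nc3ccc(Cl)cc3)ncc2[C@@H:7]([O-:1])C1.[Mn+:8]<-1<-2(<-[P:3](C(C)C)(CC[NH:4]2CC[P:6]1(C(C)C)C(C)C)C(C)C)(<-[C-]#[O+])<-[C-]#[O+]`

What happens here is the shift of a hydride from a pincer complex of manganese to a carbonyl group, as far as the ion pair. I read the metal first. In the starting complex Mn8 carries two carbon monoxide ligands and an amine pincer with two diisopropylphosphino arms. Arrows in the drawing mark ligands that give both electrons of the bond. I look for the moving hydrogen, and H8 sits on Mn8. I look for a helper, and H4 sits on N4, in the pincer backbone. Then I read the ketone. C7 carries O1 and sits in a carbon ring fused to a nitrogen-bearing aromatic ring. That aromatic ring bears a chloroanilino group, and the carbon ring bears a propyl group. At the start the two drawn molecules lie together as a single complex. In the drawing C7-H8 forms while Mn8-H8 breaks. The structures and energies were taken from OrbMol v2, a neural network potential. All three points were treated as singlets.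

The forecaster was given the drawing, the kind of step, the method and a note on the starting form, and no number. The forecaster reasoned that the phosphine arms and the amine pushed the hydride off the metal, while the carbon monoxide ligands pulled electron density back and tempered its hydricity. It expected H4 on N4 to hydrogen-bond to O1 as the carbonyl approached, steadying the developing alkoxide and holding the charged pair together, with nothing else in the gas phase to screen the charges. It judged the ketone activated, as C7 stood on an electron-poor ring that accepted charge, though the ring amino substituent donated a little back. It also judged that the cyclic frame kept steric demand moderate and that the isopropyl groups crowded the approach only mildly. From this it expected a modest barrier, counted from a hydrogen-bonded starting complex, and it reasoned that separating charge cost energy but that the tight ion pair left the product only slightly uphill. It judged the saddle point somewhat late, yet it expected a long forming bond, as in other hydride transfers from metals to carbonyls.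

Now I open the calculation and take the forming bond first. C7-H8 is 1.60 Å at the top. On C7-H8 at the saddle the forecaster gave 1.55 Å, which is 0.05 Å too short. Then I take the breaking bond. Mn8-H8 is 1.77 Å at the top. For Mn8-H8 at the saddle point the forecast was 1.74 Å, 0.03 Å too short. Next I look at the helper. O1···H4 measures 1.72 Å at the top, and at the top N4-H4 stands at 1.04 Å. I check the ketone carbon. O1-C7 is 1.26 Å at the top. I check the pincer too. Mn8-N4 is 2.14 Å at the top. At the top Mn8-P3 comes to 2.29 Å. Mn8-P6 is 2.33 Å at the top. No bond lengths are given for the start and the end, as too few were checked.

OrbMol v2 imitates ωB97M-V/def2-TZVPD, and a small network taught at this level on like steps corrected the electronic energies. I turn to the energies. Gas-phase electronic energy is meant, measured from the starting minimum. The step climbs over a 15.9 kcal/mol barrier. Just one starting arrangement and conformer of the partners was followed. For the barrier the guess came to 11.0 kcal/mol, 4.9 kcal/mol too low. Counted from the start, the final form is 11.5 kcal/mol higher. For the end minus the start the forecast was 6.0 kcal/mol, 5.5 kcal/mol too low. The step ends at an ion pair, in which O1 is held by H4 on N4. Though it is not drawn, at the end H8 is still held by Mn8 as well. This pair faces a barrier that comes to 4.4 kcal/mol for the way back. Zero-point energy is missing from the electronic energies, and a hydrogen moves in this step. Only this one step of the cycle was computed.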